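Let us put the two molecules on the board: `O=[C:4]1[CH:9]=[C:8](c2ccncc2)[C@@H:2]1F` for the 4-pyridyl member and `O=[C:4]1[CH:9]=[C:8](Cc2ccccc2)[C@H:2]1F` for the benzyl member. Reading around the four-membered ring, we have the carbonyl carbon C4, then C9 with its hydrogen, then C8 with the varied group, then C2 with its fluorine, and C2 closes back to C4. We write the step for the 4-pyridyl member as `O=[C:4]1[CH:9]=[C:8](c2ccncc2)[C@@H:2]1F>>O=[C:4]=[CH:9]/[C:8](c1ccncc1)=[CH:2]\F`. C4-C2 breaks. C4-C9 rises to a double bond, C8-C2 rises to a double bond, and C9-C8 drops to a single bond. So the fluorine sits on C2, an atom that loses a bond, and the group we change sits next door on C8. C8 keeps its three neighbours on both sides of the arrow, yet two of its bonds change order. In the 4-pyridyl member the ring is joined straight to C8; in the benzyl member a methylene carbon stands between C8 and the phenyl ring.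

What should a group on C8 do? The forecaster reasoned that C8 would sit in the middle of an allyl-like array in the transition state. It expected a group there to feel the transition state more strongly than the reactant. The forecaster thought the flat 4-pyridyl ring would extend the delocalisation of that array and accept density pushed toward C8. The forecaster argued that the methylene of the benzyl group would cut the phenyl ring off from the reacting atoms. It expected the benzyl group to act as an alkyl group. The forecaster concluded that the 4-pyridyl member would have the lower barrier, and it guessed a figure for the gap.

Before any number: energies are given in electronic energy at ωB97M-V/def2-TZVP//B3LYP-D3(BJ)/def2-SVP in the gas phase, unless something else is named, and a barrier is counted from the reactant at its lowest located minimum. On the direction of the effect, the blind forecast that the 4-pyridyl member would have the lower barrier holds: the barrier in electronic energy above the reactant at its lowest located minimum at ωB97M-V/def2-TZVP//B3LYP-D3(BJ)/def2-SVP in the gas phase for the 4-pyridyl member, 36.9 kcal/mol, is lower than that for the benzyl member, 38.9 kcal/mol. The blind forecast of 2.0 kcal/mol for the gap by which the 4-pyridyl member would lie below the other, both barriers taken in electronic energy above the reactant at its lowest located minimum at ωB97M-V/def2-TZVP//B3LYP-D3(BJ)/def2-SVP in the gas phase, came out exactly right, which counts as a hit. Going from the 4-pyridyl member to the benzyl member, the barrier in electronic energy above the reactant at its lowest located minimum at ωB97M-V/def2-TZVP//B3LYP-D3(BJ)/def2-SVP in the gas phase of the benzyl member lies 2.0 kcal/mol above that of the 4-pyridyl member.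

Now we look at each transition state on the board. The bond to ask about is C4-C2, whose end C2 is joined to C8. The bond orders are of Wiberg's kind, in the IAO basis and the charges are IAO charges, at B3LYP-D3(BJ)/def2-SVP. Taking that bond and its two end atoms in each member, the two members are about the same in the share of its change in bond order that C4-C2 has made, the charge on C4 and the charge on C2, all at the transition state. Along the path of the ring opening, the transition state is central in both members.

Then we run each member on to its open chain, `O=C=C/C(=C\F)c1ccncc1` and `O=C=C/C(=C\F)Cc1ccccc1`. At that end of the step, the reaction energy in electronic energy between the separate, relaxed molecules of the two sides at ωB97M-V/def2-TZVP//B3LYP-D3(BJ)/def2-SVP in the gas phase for the 4-pyridyl member, -1.3 kcal/mol, and that for the benzyl member, -2.0 kcal/mol, are about the same. We close on the two barriers taken a second way: the barrier in electronic energy above the reactant at its lowest located minimum at B3LYP-D3(BJ)/def2-SVP in the gas phase for the 4-pyridyl member, 33.8 kcal/mol, is lower than that for the benzyl member, 35.7 kcal/mol.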